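`COC(=O)O[C:1]1=[CH:4][C@@H:9](C)[N:2]=[N:8][CH2:7]1>>COC(=O)O[C:1](/[CH:4]=[CH:9]\C)=[CH2:7].[N:2]#[N:8]`

`COC(OC)[C:1]1=[CH:4][C@@H:9](C)[N:2]=[N:8][CH2:7]1>>COC(OC)[C:1](/[CH:4]=[CH:9]\C)=[CH2:7].[N:2]#[N:8]`

One class holds both reactions shown: taken from left to right as drawn, either one is a retro-Diels-Alder loss of dinitrogen from a 3,6-dihydropyridazine to a diene.

The single change between the two structures is the group on C1: a methoxycarbonyloxy group in the methoxycarbonyloxy member, bound to C1 through an oxygen atom, and a dimethoxymethyl group in the dimethoxymethyl member, bound to C1 through its central carbon, which carries two methoxy groups. The left-hand side of each reaction is one molecule, a six-membered ring of C1, C4, C9, N2, N8 and C7, with double bonds at C1-C4 and N2-N8. The right-hand side is two molecules: dinitrogen, made of N2 and N8, and an open-chain diene with the carbon chain C7, C1, C4, C9. Two bonds break in both reactions: C9-N2 and C7-N8 are gone on the right-hand side. C1-C4 drops to a single bond. C4-C9 rises to a double bond, C1-C7 rises to a double bond, and N2-N8 rises to a triple bond. On each side the changed group stands on C1, an atom of C1-C4 and of C1-C7. C1 is also next to C7, one carbon of the broken C7-N8, while C9, the carbon of the broken C9-N2, is further off, with C4 between it and C1.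

Structures are not part of the comparison: reactants and products are those of B3LYP-D3(BJ)/def2-SVP, and so are the harmonic frequencies; two reaction energies within 1.0 kcal/mol of each other are too close to call; otherwise the more negative one is named as the lower; the reaction energies compared come from the single level B3LYP-D3(BJ)/def2-SVP, for the gas phase; one definition serves both members: right-hand side less left-hand side, taken between the separate, relaxed molecules of the two sides; in the free energies the temperature is 298.15 K and each molecule is an ideal gas at 1 atm; two product molecules have more free motion than the one reactant had, and only the free energy counts that gain of entropy. The methoxycarbonyloxy member has a reaction energy of -30.6 kcal/mol in electronic energy, the dimethoxymethyl member one of -28.3 kcal/mol; the methoxycarbonyloxy member's reaction energy is the lower of the two, by 2.3 kcal/mol. In free energy, -45.5 kcal/mol is computed as the reaction energy of the methoxycarbonyloxy member, -42.7 kcal/mol as that of the dimethoxymethyl member; the two differ by 2.8 kcal/mol, with the methoxycarbonyloxy member the lower. The difference, the dimethoxymethyl member's reaction energy less the methoxycarbonyloxy member's, is itself a reaction energy: that of a formal exchange, the dimethoxymethyl member's reaction run forwards and the methoxycarbonyloxy member's run backwards. As the kind of energy changes, the methoxycarbonyloxy member's reaction energy shifts by -14.9 kcal/mol, the dimethoxymethyl member's by -14.4 kcal/mol: the difference goes from +2.3 kcal/mol to +2.8 kcal/mol, a change of 0.5 kcal/mol. The count for this class covers 315 pairs built from 253 reactions: one reaction energy shifts by 14.8 kcal/mol and a pair's difference by 0.4 kcal/mol (median sizes); in eight pairs out of ten the difference changes by 0.8 kcal/mol at most; ranking is possible in electronic energy for 240 pairs: in free energy the ranking comes out the same in 216, opposite in none, too close to call in 24; this pair is part of that count. Given a further pair from this class, estimate the difference in free energy by the one in electronic energy; eight times out of ten the two lie within 0.8 kcal/mol; the ranking is kept in 216 of 240 ranked pairs; for a single reaction energy the median shift is 14.8 kcal/mol, two times the difference's 0.4 kcal/mol or more; the accuracy of the harmonic treatment is not what these counts test. This pair: a change of 0.5 kcal/mol in the difference, within the 0.8 kcal/mol that covers eight pairs in ten; in electronic energy as in free energy, the lower reaction energy belongs to the methoxycarbonyloxy member.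

How often such an estimate holds was counted on some computed cases of the class; for further cases it may hold less often.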